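What the forecaster could see was the drawing of the step, the bonds that change, the level and the medium; what it could not see was any number from the calculation. The drawing is this: `[CH3:5][OH:3].CCOC(=O)C(C)(C)[CH:7]=[O:1]>>[CH2:5]=[O:3].CCOC(=O)C(C)(C)[CH2:7][OH:1]`. As drawn, from left to right, this step is an uncatalysed transfer of two hydrogens from an alcohol to a carbonyl group. Partner A is `[CH3:5][OH:3]`, which bears O3, C5, H3 and H5, and partner B is `CCOC(=O)C(C)(C)[CH:7]=[O:1]`, which bears O1 and C7.

Reading the drawing from left to right, C5 carries H5 and O3, and O3 carries H3. In partner B, C7 and O1 make up the aldehyde end, and C7 stands on a carbon that bears two methyl groups and the ester group. On the right-hand side, the former H5 sits on C7 and the former H3 sits on O1. H5-C5 and O3-H3 break, while H5-C7 and H3-O1 form. C5-O3 rises to a double bond and C7-O1 drops to a single bond.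

The forecaster reasoned that no catalyst, metal or base was there to polarise the reacting groups. It pictured H5 passing from C5 to C7 between two neutral carbon centres and H3 shifting from O3 to O1 in the same event. The forecaster thought that this would demand a large rearrangement of electron density at once. The groups around the reacting atoms should do little to help. The forecaster judged the ester group too remote to conjugate with the carbonyl at C7. It assumed that the two methyl groups would hinder the approach of partner A. It thought partner A a weak source of H5 because the carbonyl compound formed from it would gain nothing from alkyl groups. The barrier should therefore be high. The forecaster expected the two sides to lie close in energy, perhaps with the right side slightly above the left. The transition state should therefore be central. H5 would stand roughly midway between C5 and C7, and it would stay bound slightly more tightly to C5. It guessed a figure for the barrier and one for each of the two distances to H5.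

Turning to the calculation, energies are given in electronic energy at ωB97M-V/def2-TZVP//B3LYP-D3(BJ)/def2-SVP in the gas phase, unless something else is named, and a barrier is counted from the separated molecules. Comparing the two sides of the drawing, the calculation arrives at a reaction energy in electronic energy between the separate, relaxed molecules of the two sides at ωB97M-V/def2-TZVP//B3LYP-D3(BJ)/def2-SVP in the gas phase that comes to 1.1 kcal/mol. For the climb to the transition state, one figure on offer is a barrier in electronic energy above the separated molecules at B3LYP-D3(BJ)/def2-SVP in the gas phase that comes to 19.6 kcal/mol. Next comes a barrier in electronic energy above the separated molecules at ωB97M-V/def2-TZVP//B3LYP-D3(BJ)/def2-SVP in the gas phase that comes to 28.3 kcal/mol. The blind forecast of 40.0 kcal/mol for the barrier in electronic energy above the separated molecules at ωB97M-V/def2-TZVP//B3LYP-D3(BJ)/def2-SVP in the gas phase came out 11.7 kcal/mol too high.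

The next question is what the saddle point costs each partner, and what comes back. The electronic distortion energy of partner B at B3LYP-D3(BJ)/def2-SVP in the gas phase, 16.3 kcal/mol, is smaller than that of partner A, 46.7 kcal/mol. Once the two distorted molecules meet, there is an electronic interaction energy of -43.5 kcal/mol between the two distorted partners at the transition state at B3LYP-D3(BJ)/def2-SVP in the gas phase. For the frontier orbitals, the gap from the HOMO of partner A to the LUMO of partner B at B3LYP-D3(BJ)/def2-SVP, 6.6 eV, is smaller than the gap from the HOMO of partner B to the LUMO of partner A at B3LYP-D3(BJ)/def2-SVP, 8.4 eV. The path runs in one stage.

Now the geometry of the moving hydrogens. The C5 side of H5 shows H5-C5 measuring 1.11 Å at the reactant end of the path and H5-C5 measuring 1.34 Å at the transition state. The forecast of 1.36 Å for H5-C5 came out 0.02 Å too long, which counts as a hit. The C7 side of the same hydrogen shows H5-C7 measuring 1.10 Å at the product end of the path and H5-C7 measuring 1.33 Å at the transition state. The forecast of 1.38 Å for H5-C7 came out 0.05 Å too long, which counts as a hit. Toward O3, H3 shows O3-H3 measuring 0.97 Å at the reactant end of the path and O3-H3 measuring 1.19 Å at the transition state. Toward O1 it shows H3-O1 measuring 0.97 Å at the product end of the path and H3-O1 measuring 1.19 Å at the transition state.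

Lengths are one ruler, and bond orders are another. For this second ruler, bond orders are Wiberg bond orders in the IAO basis and charges are IAO charges, at B3LYP-D3(BJ)/def2-SVP. On the bonds that break, the bond order of H5-C5 at the transition state, 0.46, and that of O3-H3, 0.44, are about the same. On the bonds that form, the bond order of H5-C7 at the transition state, 0.47, and that of H3-O1, 0.44, are about the same. The two carbon-oxygen bonds show a C5-O3 bond order of 1.34 at the transition state and a C7-O1 bond order of 1.31. A look at the charge comes next. Partner A has given up 0.22 e of charge at the transition state, and partner B has taken up 0.22 e of charge at the transition state.

That leaves the question of how far along the path the saddle point stands. H5-C5 stands at 51% of its change in bond order at the transition state, and O3-H3 stands at 50% of its change in bond order. H5-C7 stands at 50% of its change in bond order, and H3-O1 stands at 51% of its change in bond order. The four forming and breaking bonds have made 50% of their change in bond order on average. The optimised structure has a synchronicity of 0.99 at the transition state. H5-C7, H3-O1, H5-C5 and O3-H3 are about equally far along at the transition state. The blind forecast that the transition state would be central holds: the transition state is central.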